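The question is which bonds change in `Cl[C:7]1=[CH:9][CH:6]=[CH:2][CH2:4][CH2:11]1.CN1C(=O)[CH:3]=[CH:5]C1=O>>Cl[c:7]1[cH:9][cH:6][cH:2][cH:4][cH:11]1.CN1C(=O)[CH2:3][CH2:5]C1=O` and how high the barrier of this step is.

In the six-membered ring of `Cl[C:7]1=[CH:9][CH:6]=[CH:2][CH2:4][CH2:11]1` the chlorine sits on C7, and C7 is doubly bonded to C9. On its other side C7 is joined to C11, a methylene carbon that carries H11. C11 is bonded to C4, a second methylene carbon, and C4 carries H4. The remaining ring carbons, C9, C6 and C2, each bear one hydrogen, and C6-C2 is drawn as a double bond as well. C9-C6 is the single bond that links the two double bonds. In `CN1C(=O)[CH:3]=[CH:5]C1=O` the reacting carbons are C3 and C5, each bearing one hydrogen and joined by a double bond in a five-membered ring. Each of them stands next to a carbonyl group, and the ring nitrogen between the two carbonyl carbons bears a methyl group.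

The products as drawn tell what must change. `Cl[c:7]1[cH:9][cH:6][cH:2][cH:4][cH:11]1` has a benzene ring with the chlorine still on C7, and `CN1C(=O)[CH2:3][CH2:5]C1=O` has C3 and C5 as two methylene carbons. The six-membered ring has given up H4 from C4 and H11 from C11, and the imide has taken up both hydrogens. So two bonds break, H4-C4 and C11-H11, and two form, H4-C3 and H11-C5. C3-C5 drops to a single bond. In the ring, C4-C11, C4-C2, C11-C7 and C9-C6 gain double-bond character, while C7-C9 and C6-C2, drawn double in the reactant, become bonds of the benzene ring. So every bond of the six-membered ring changes order, and no bond between carbon atoms of the two molecules forms.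

That leaves the height of the barrier.

Each number in a solvent rests on single points at the gas-phase geometries, in electronic energy at B3LYP-D3(BJ)/def2-SVP, and is set against the gas phase; the barrier is counted from the complex of the two partners; up to 0.5 kcal/mol counts as about the same.

The calculation arrives at a barrier of 25.2 kcal/mol in the gas phase.

With the conductor-like model, acetonitrile lowers the barrier by 2.0 kcal/mol; toluene lowers it by 1.0 kcal/mol.

With SMD, acetonitrile lowers the barrier by 1.7 kcal/mol; toluene lowers it by 0.6 kcal/mol.

For each solvent the two continuum models, the conductor-like one and SMD, give barriers within 0.5 kcal/mol of each other.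

By charge is meant the IAO charge.

The named atoms are the ring carbons C2, C4, C6, C7, C9 and C11, the imide carbons C3 and C5, and the transferred hydrogens H11 and H4; at them H4-C4 and C11-H11 break, H4-C3 and H11-C5 form, and the carbon-carbon bonds of the six-membered ring and C3-C5 change order.

The named atoms bear about as much charge, whatever its sign, at the transition state as at the reactant end of the path.

Of every 100 steps computed alike whose named atoms bear about as much charge, signs aside, at the transition state, acetonitrile in the conductor-like model lowers the barrier in 46, leaves it about the same in 36 and raises it in 18: this step is one of the 46 with the lower barrier; in SMD acetonitrile lowers this step's barrier. On the same geometries the more reliable ωB97M-V/def2-TZVP gives this step a gas-phase barrier of 34.3 kcal/mol.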